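Student: What happens to the bonds when this four-membered ring opens?

Tutor: Let us take it patiently, and start with the drawing: `C[C:4]1(C)[O:1][CH:2]=[C:7]1C=O>>C[C:4](C)=[C:7](C=O)[CH:2]=[O:1]`. The molecule on the left contains a ring of four atoms. Walk around it: O1 is bonded to C2, C2 stands in a double bond to C7, C7 is bonded to C4, and C4 is bonded back to O1. Now the groups. C4 carries two methyl groups and no hydrogen. C2 carries one hydrogen. C7 carries a formyl group, which lies outside the ring and has no labelled atom.

On the right the ring is gone. O1 is bonded to C2 alone, and the hydrogen stays on C2, which makes these two atoms a second formyl group. C7 now holds two formyl groups, and C4 keeps its two methyl groups.

Compare the two sides and the changes can be read off. O1-C4 breaks. O1-C2 rises to a double bond. C7-C4 rises to a double bond. C2-C7 drops to a single bond.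

As drawn, from left to right, this step is a four-electron ring opening of a 2H-oxete.

Now we can walk along the path, and we need two conventions for that. Unless something else is named, an energy here is an electronic energy at B3LYP-D3(BJ)/def2-SVP in the gas phase, and a barrier is counted from the minimum at the reactant end of the path. Also, bond orders are Wiberg bond orders in the IAO basis. Places on the path are given in per cent of the stretch in which the bonds change.

Begin with the breaking bond, O1-C4: in the calculation, at 2% of the stretch of the path in which the bonds change the electronic energy at B3LYP-D3(BJ)/def2-SVP in the gas phase is 6.2 kcal/mol above the minimum at the reactant end of the path, with O1-C4 at 1.61 Å (bond order 0.79).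

Where along the stretch is this bond half changed? O1-C4 is half changed at 53% of the stretch of the path in which the bonds change.

Where does the transition state lie? The transition state comes at 63% of that stretch.

How far has the bond change come at that point? Judged by how far the bond change has come at the transition state, 62% (under 40% early, over 60% late), the transition state is late; the per cent of the stretch says where it lies on the way, which is another measure.

How high is the barrier? The calculation gives an 18.9 kcal/mol barrier in electronic energy above the minimum at the reactant end of the path at B3LYP-D3(BJ)/def2-SVP in the gas phase, and next to it stands a 22.6 kcal/mol barrier in electronic energy above the minimum at the reactant end of the path at ωB97M-V/def2-TZVP//B3LYP-D3(BJ)/def2-SVP in the gas phase.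

Along the path the bonds change in one stage.

Back to O1-C4, the bond that breaks: at 98% of the stretch of the path in which the bonds change the electronic energy at B3LYP-D3(BJ)/def2-SVP in the gas phase is 13.8 kcal/mol above the minimum at the reactant end of the path, with O1-C4 at 2.40 Å (bond order 0.11). At 98% of that stretch the path is not yet at its end: the energy there lies 32.6 kcal/mol above the minimum at the product end of the path. The step comes with a reaction energy of -18.8 kcal/mol in electronic energy between the minima at the two ends of the path at B3LYP-D3(BJ)/def2-SVP in the gas phase.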